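`C[c:10]1[n:8][n:6][cH:9][n:4][n:1]1.c1csc([C:2]#[CH:3])c1>>C[C@:10]12[N:8]=[N:6][C@H:9]([N:4]=[N:1]1)[C:2](c1cccs1)=[CH:3]2`

`C[c:10]1[n:8][n:6][cH:9][n:4][n:1]1.[CH:3]#[CH:2]>>C[C@@:10]12[N:8]=[N:6][C@@H:9]([N:4]=[N:1]1)[CH:2]=[CH:3]2`

As drawn, from left to right, either reaction is a Diels-Alder reaction of an azine with an alkyne.

The single change between the two structures is the group on C2: the 2-thienyl member carries a 2-thienyl group there, a five-membered sulfur ring joined through a ring carbon, and the hydrogen member carries a hydrogen atom. The azine is the same molecule in both members, a six-membered ring running C10, N8, N6, C9, N4, N1, with a methyl group on C10 and a hydrogen atom on C9. The alkyne has the triple bond C3-C2, and C3 bears a hydrogen atom in each member; in the hydrogen member this alkyne is ethyne itself. Two bonds form in both reactions: C10-C3 and C9-C2. The varied group therefore sits directly on a reacting atom, one that gains a bond. As drawn, C10-N1, C10-N8, N4-C9 and N6-C9 drop to single bonds, N1-N4 and N8-N6 rise to double bonds, and C3-C2 becomes a double bond. Each product is bicyclic: C10 and C9 are bridgeheads, joined by three two-atom bridges, N8-N6, N1-N4 and C3-C2.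

No structure is optimised anew for either level: the geometries are those of B3LYP-D3(BJ)/def2-SVP; at 1.0 kcal/mol or less a gap counts as too close to call; for either member a barrier is the height above the separated molecules; electronic energy and the gas phase apply to every barrier here.

At M06-2X/def2-TZVP, the 2-thienyl member has a barrier of 19.3 kcal/mol and the hydrogen member one of 17.4 kcal/mol: the hydrogen member has the lower barrier, by 1.9 kcal/mol.

For the 2-thienyl member the barrier at ωB97M-V/def2-TZVP is 18.9 kcal/mol, for the hydrogen member it is 17.9 kcal/mol, a gap of 1.0 kcal/mol: too close to call.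

The barriers move by -0.4 kcal/mol for the 2-thienyl member and by +0.5 kcal/mol for the hydrogen member between M06-2X/def2-TZVP and ωB97M-V/def2-TZVP: the gap (the hydrogen member's barrier less the 2-thienyl member's) goes from -1.9 kcal/mol to -1.0 kcal/mol and so moves by 0.9 kcal/mol.

Taking the counted pairs of the class together, 150 pairs of 119 reactions, a barrier's move has a median size of 0.3 kcal/mol, a gap's move one of 0.4 kcal/mol, and eight of ten gaps move by no more than 0.7 kcal/mol; where the gap is called at M06-2X/def2-TZVP, in 62 pairs, the order holds at ωB97M-V/def2-TZVP in 49, turns in none and is too close to call in 13; this pair is among those counted.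

For a further pair of this class, carry the gap over from M06-2X/def2-TZVP to ωB97M-V/def2-TZVP unchanged and allow 0.7 kcal/mol, which covers eight cases of ten; a barrier's own median move, 0.3 kcal/mol, does not exceed a gap's 0.4 kcal/mol; the 0.7 kcal/mol comes from the spread of the gaps' moves and says nothing of the error of either level.

For this pair the gap's move is 0.9 kcal/mol: beyond the 0.7 kcal/mol that covers eight cases of ten; the hydrogen member has the lower barrier at M06-2X/def2-TZVP; at ωB97M-V/def2-TZVP the two are too close to call.

How often such an estimate holds was counted on some computed cases of the class; for further cases it may hold less often.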